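`C[N:6]=[O:4].C[C:2](=O)[OH:7]`

Bonds made and broken in this step: N6-O7 forms, O4-C2 forms, C2-O7 breaks. The partners are `C[N:6]=[O:4]` and `C[C:2](=O)[OH:7]`, and the product is `C[N:6]([O:4][C:2](C)=O)[OH:7]`. Reading the drawings: O7 is the hydroxyl oxygen of the acid and sits on the carbonyl carbon C2. In the product that hydroxyl group is on N6, while the acetyl group hangs on O4. N6-O4 is drawn double in the nitroso compound and drops to a single bond in the product. So the acid is cut between its acyl part and its hydroxyl part, and the two parts land on the two ends of the nitroso group. At the saddle point the reacting atoms N6, O4, C2 and O7 make a ring of four atoms.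

Bookkeeping on method: saddle point and the minima on both sides were optimised at B3LYP-D3(BJ)/def2-SVP, and every other level below is a single point on those structures.

Questions for myself. How high is the barrier at the level that gave the geometries? What do the other three levels give for the very same step? By how much does each of them differ from the geometry's own level?

Convention, said once: unless something else is named, an energy here is an electronic energy at B3LYP-D3(BJ)/def2-SVP in the gas phase, and a barrier is counted from the separated molecules.

For the barriers, keeping the structures of the saddle point and of the minima on both sides as B3LYP-D3(BJ)/def2-SVP gave them, the barrier in electronic energy above the separated molecules in the gas phase is 57.6 kcal/mol at B3LYP-D3(BJ)/def2-SVP, 62.0 kcal/mol at B3LYP/def2-SVP, 65.4 kcal/mol at M06-2X/def2-TZVP and 62.8 kcal/mol at ωB97M-V/def2-TZVP.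

Now the shifts against the geometry's own level, in the same order of levels. To begin the row: in electronic energy in the gas phase, the change from B3LYP-D3(BJ)/def2-SVP to B3LYP/def2-SVP//B3LYP-D3(BJ)/def2-SVP raises the barrier, counted from the separated molecules, by 4.3 kcal/mol. Next level in the row: in electronic energy in the gas phase, the change from B3LYP-D3(BJ)/def2-SVP to M06-2X/def2-TZVP//B3LYP-D3(BJ)/def2-SVP raises the barrier, counted from the separated molecules, by 7.8 kcal/mol. For the remaining level, in electronic energy in the gas phase, the change from B3LYP-D3(BJ)/def2-SVP to ωB97M-V/def2-TZVP//B3LYP-D3(BJ)/def2-SVP raises the barrier, counted from the separated molecules, by 5.1 kcal/mol.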